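How high is the barrier on each of the two ways in which `CS(=O)(=O)[N:1]=[N+:4]=[N-:5]` can add across `[CH:7]#[C:2]Cc1ccc(Br)cc1`, and in what do the two transition states differ?

The same two molecules start both paths, and the paths differ in which end of the azide meets which end of the alkyne. The nitrogen chain of the azide runs N1, N4, N5: N1 carries the methylsulfonyl group, N4 stands in the middle, and N5 is the terminal atom. The triple bond of the alkyne joins C2, the substituted carbon with the bromobenzyl group, to C7, which carries hydrogen. Two bonds form on each path, and each product holds a five-membered ring of three nitrogen atoms and two carbon atoms.

On the path named substituted carbon at terminal nitrogen, N1-C7 forms and N5-C2 forms: `CS(=O)(=O)[N:1]=[N+:4]=[N-:5].Brc1ccc(C[C:2]#[CH:7])cc1>>CS(=O)(=O)[n:1]1[n:4][n:5][c:2](Cc2ccc(Br)cc2)[cH:7]1`. On the path named substituted carbon at substituted nitrogen, N1-C2 forms and N5-C7 forms: `CS(=O)(=O)[N:1]=[N+:4]=[N-:5].Brc1ccc(C[C:2]#[CH:7])cc1>>CS(=O)(=O)[n:1]1[n:4][n:5][cH:7][c:2]1Cc1ccc(Br)cc1`. On both paths the bonds N1-N4, N4-N5 and C2-C7 change as well, and none of them breaks. N4 takes no new partner on either path and stays between N1 and N5 in the ring. In `CS(=O)(=O)n1cc(Cc2ccc(Br)cc2)nn1` the carbon with the bromobenzyl group is bonded to a ring nitrogen that bears no substituent. In `CS(=O)(=O)n1nncc1Cc1ccc(Br)cc1` that same carbon is bonded to the nitrogen with the methylsulfonyl group.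

Three questions are open. How far have the new bonds come at each transition state? How high is each barrier? In what do the two transition states differ?

The new bonds come first, by length and by bond order. By bond order is meant the Wiberg bond order in the IAO basis, at B3LYP-D3(BJ)/def2-SVP. Take the path that brings the substituted carbon to the terminal nitrogen. Its optimised saddle point has 2.16 Å for N1-C7 and 2.22 Å for N5-C2 at the transition state of the substituted carbon at terminal nitrogen path. On average the two forming bonds stand at 23% of their change in bond order.

The other path pairs the same atoms the other way round. Its saddle point has 2.24 Å for N1-C2 and 2.11 Å for N5-C7 at the transition state of the substituted carbon at substituted nitrogen path. N5-C7 at the transition state of the substituted carbon at substituted nitrogen path, 2.11 Å, is shorter than N1-C2, 2.24 Å. On average the two forming bonds stand at 22% of their change in bond order at the transition state of the substituted carbon at substituted nitrogen path.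

With both structures in hand, the question of height comes next. Barriers are counted from the separated molecules; unless something else is named they are given in electronic energy, in the gas phase, at ωB97M-V/def2-TZVP//B3LYP-D3(BJ)/def2-SVP. For the two saddle points, from the substituted carbon at substituted nitrogen path to the substituted carbon at terminal nitrogen path the barrier in electronic energy above the separated molecules at ωB97M-V/def2-TZVP//B3LYP-D3(BJ)/def2-SVP in the gas phase goes up by 5.4 kcal/mol, from 14.9 kcal/mol to 20.3 kcal/mol. On these barriers, the substituted carbon at substituted nitrogen path is favoured over the substituted carbon at terminal nitrogen path, of the paths computed.

The two products can be set side by side in the same way. The reaction energy in electronic energy between the separate, relaxed molecules of the two sides at ωB97M-V/def2-TZVP//B3LYP-D3(BJ)/def2-SVP in the gas phase on the substituted carbon at terminal nitrogen path, -66.9 kcal/mol, is higher than that on the substituted carbon at substituted nitrogen path, -68.3 kcal/mol.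

What remains is the comparison of the transition states, one question at a time. How far along the path does each one stand? The transition state is early in both paths, and the mean share of their change in bond order that the two forming bonds have made at the transition state of the substituted carbon at substituted nitrogen path, 22%, and that at the transition state of the substituted carbon at terminal nitrogen path, 23%, are about the same. How even is the making of the two new bonds on each path? The synchronicity at the transition state of the substituted carbon at substituted nitrogen path, 0.85, is smaller than that at the transition state of the substituted carbon at terminal nitrogen path, 0.97. Taking the pair of new bonds by name on one path, at the transition state of the substituted carbon at terminal nitrogen path, N1-C7 and N5-C2 are about equally far along.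

One comparison remains, that of the barriers at the level used for the geometries: the barrier in electronic energy above the separated molecules at B3LYP-D3(BJ)/def2-SVP in the gas phase on the substituted carbon at terminal nitrogen path, 14.4 kcal/mol, is higher than that on the substituted carbon at substituted nitrogen path, 7.1 kcal/mol.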